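Which bonds does the step `F[C:1]F.C[C:6](C)=[CH:9]C(=O)C(F)(F)F>>C[C:6]1(C)[C:1](F)(F)[C@@H:9]1C(=O)C(F)(F)F` make and break, what sits at its reacting atoms, and what margin belongs to a further step of its class?

The bonds to be made are C1-C6 and C1-C9, while C6-C9 drops to a single bond and no pair of atoms loses its bond outright. As drawn, from left to right, this step is an addition of a singlet carbene to an alkene (cyclopropanation).

The carbene is a single carbon, C1, bonded to two fluorines and to nothing else. The alkene partner is an enone, with its double bond between C6 and C9. C6 bears two methyl groups. C9 bears one hydrogen and a carbonyl carbon, and that carbonyl carbon in turn bears a trifluoromethyl group. The right side holds one molecule, the cyclopropane `C[C:6]1(C)[C@@H:9](C(=O)C(F)(F)F)[C:1]1(F)F`. Its three-membered ring takes one carbon from the carbene and two from the alkene. C1 has two neighbours on the left side of the step and four on the right. C9 is drawn with a defined configuration, its four partners being C1, C6, the hydrogen and the carbonyl carbon; C6, with its two identical methyl groups, carries no such mark.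

By reaction energy is meant the difference between the separate, relaxed molecules of the two sides; both levels are run on one set of geometries, from B3LYP-D3(BJ)/def2-SVP; the energies are electronic, in the gas phase. This step's reaction energy is -49.0 kcal/mol at M06-2X/def2-TZVP and -45.9 kcal/mol at ωB97M-V/def2-TZVP; the shift is +3.1 kcal/mol. Among the 134 steps counted for this class, shifts run from +2.3 kcal/mol to +3.4 kcal/mol in eight cases of ten, with a median of +2.9 kcal/mol; among those counted, this step lies inside that span. Given a further step of the class, add 2.9 kcal/mol to its reaction energy at M06-2X/def2-TZVP to estimate the one at ωB97M-V/def2-TZVP, with a margin of 0.6 kcal/mol, that span's farthest reach from its median; it is the shift's spread that the margin measures: how near either level comes to the true value is another matter. Applied to this step, the rule turns -49.0 kcal/mol into -46.1 kcal/mol (plus 2.9 kcal/mol); the value computed at ωB97M-V/def2-TZVP is -45.9 kcal/mol; the two values lie 0.2 kcal/mol apart, inside the margin.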